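Start with what you can read off the drawing: `CC/[CH:9]=[N+:4](/C)[O-:1].CN(C)[CH:6]=[CH2:3]>>CC[C@@H:9]1[N:4](C)[O:1][CH2:3][C@@H:6]1N(C)C`. Look at the reacting atoms and what they carry. C9 bears an ethyl group and is double-bonded to N4, and N4 bears a methyl group and O1. N4 has the positive formal charge and O1 the negative one. On the other partner, C6 bears the dimethylamino group and is double-bonded to C3, a bare methylene end.

The step drawn here, read from left to right, is a 1,3-dipolar cycloaddition of a nitrone to an alkene.

Which bonds must change? Two new bonds form, C9-C6 and O1-C3. C9-N4 drops to a single bond, and so does C6-C3. The drawn product holds a ring of five atoms.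

What would you forecast from the structures alone? The forecaster reasoned that the dimethylamino group would push density mainly onto C3. It reasoned that C6 would be the carbon to prefer oxygen, so the pairing drawn here would work against the natural polarization. The forecaster expected a barrier somewhat above that of a well-matched addition. It expected the new ring to release energy, with the lost conjugation of the amino group taking some of that back.

So how high is the climb? Unless the sentence names something else, read every energy as electronic energy at ωB97M-V/def2-TZVP on geometries from B3LYP-D3(BJ)/def2-SVP in the gas phase and every barrier as measured from the separated molecules. The transition state computed for this step is the exo one. For this saddle point the calculation gives a barrier that comes to 24.5 kcal/mol in electronic energy above the separated molecules at ωB97M-V/def2-TZVP//B3LYP-D3(BJ)/def2-SVP in the gas phase. The blind forecast of 16.0 kcal/mol for the barrier in electronic energy above the separated molecules at ωB97M-V/def2-TZVP//B3LYP-D3(BJ)/def2-SVP in the gas phase proved 8.5 kcal/mol too low.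

But that is only one way to quote the barrier. What happens when you bring in zero-point energy? Next comes a barrier that comes to 25.8 kcal/mol in electronic energy with zero-point energy above the separated molecules at ωB97M-V/def2-TZVP//B3LYP-D3(BJ)/def2-SVP in the gas phase.

The enthalpy of activation is the enthalpy of the saddle point minus that of the separated molecules, so it carries the thermal terms as well as the electronic and zero-point parts. Here you get a barrier that comes to 25.0 kcal/mol in enthalpy above the separated molecules at ωB97M-V/def2-TZVP//B3LYP-D3(BJ)/def2-SVP in the gas phase.

And free energy? The harmonic treatment gives a barrier that comes to 38.8 kcal/mol in free energy (harmonic, 1 atm) above the separated molecules at ωB97M-V/def2-TZVP//B3LYP-D3(BJ)/def2-SVP in the gas phase. Treat the low modes differently and you find a barrier that comes to 39.5 kcal/mol in free energy (low modes after Grimme, 1 atm) above the separated molecules at ωB97M-V/def2-TZVP//B3LYP-D3(BJ)/def2-SVP in the gas phase. Change the standard state and the harmonic figure becomes a barrier that comes to 36.9 kcal/mol in free energy (harmonic, 1 M) above the separated molecules at ωB97M-V/def2-TZVP//B3LYP-D3(BJ)/def2-SVP in the gas phase. The same change on the other treatment gives a barrier that comes to 37.6 kcal/mol in free energy (low modes after Grimme, 1 M) above the separated molecules at ωB97M-V/def2-TZVP//B3LYP-D3(BJ)/def2-SVP in the gas phase.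

Now hold the structures fixed and switch the method. Keeping the structures of the saddle point and of the minima on both sides as B3LYP-D3(BJ)/def2-SVP gave them, the barrier in electronic energy above the separated molecules in the gas phase is 19.0 kcal/mol at B3LYP-D3(BJ)/def2-SVP, 18.0 kcal/mol at B3LYP-D3(BJ)/6-31G(d), 26.5 kcal/mol at ωB97X-D/def2-TZVP and 24.5 kcal/mol at ωB97M-V/def2-TZVP. Measured against the level of the geometries, in electronic energy in the gas phase, the change from B3LYP-D3(BJ)/def2-SVP to ωB97X-D/def2-TZVP//B3LYP-D3(BJ)/def2-SVP raises the barrier, counted from the separated molecules, by 7.5 kcal/mol. In electronic energy in the gas phase, the change from B3LYP-D3(BJ)/def2-SVP to B3LYP-D3(BJ)/6-31G(d)//B3LYP-D3(BJ)/def2-SVP moves the barrier, counted from the separated molecules, by 1.0 kcal/mol: the two values count as about the same.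

Where does the step lead? The path has a -17.1 kcal/mol reaction energy in electronic energy between the minima at the two ends of the path at ωB97M-V/def2-TZVP//B3LYP-D3(BJ)/def2-SVP in the gas phase. The two sides show a -24.1 kcal/mol reaction energy in electronic energy between the separate, relaxed molecules of the two sides at ωB97M-V/def2-TZVP//B3LYP-D3(BJ)/def2-SVP in the gas phase. The blind forecast of -29.0 kcal/mol for the reaction energy in electronic energy between the separate, relaxed molecules of the two sides at ωB97M-V/def2-TZVP//B3LYP-D3(BJ)/def2-SVP in the gas phase proved 4.9 kcal/mol too low.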